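Which bonds have to be made and broken to get across `COC(=O)[C:7]#[N+:2][S-:8].O=C/[CH:6]=[CH:5]/c1ccco1>>COC(=O)[C:7]1=[N:2][S:8][C@@H:6](C=O)[C@@H:5]1c1ccco1`, and what margin do I keep on a further step of this kind?

C7-C5 and S8-C6 have to be made, and the drawing breaks none. These two new bonds join the two molecules of the left side into one. As drawn, from left to right, this step is a 1,3-dipolar cycloaddition of a nitrile sulfide to an alkene.

Take the left side in turn. The first molecule is a methyl ester whose carbonyl carbon is bonded to C7. C7 is triple-bonded to N2, which bears a formal positive charge, and N2 is bonded to S8, which bears a formal negative charge. The second molecule is an open-chain aldehyde: its carbonyl carbon is bonded to C6, C6 is double-bonded to C5, and C5 carries a furan ring through the ring carbon next to the furan oxygen. The double bond between C5 and C6 is drawn trans.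

The right side is one molecule with a five-membered ring, whose atoms run C7, N2, S8, C6, C5. In that ring, C5-C6 drops to a single bond, and C7-N2, drawn triple on the left, is drawn double. The formal charges on N2 and S8 are gone. C7 carries the ester group, C6 carries the aldehyde group and one hydrogen, and C5 carries the furan ring and one hydrogen. C5 and C6 are both stereocentres, each with its configuration given in the drawing.

All energies are electronic energies in the gas phase; both levels are run on one set of geometries, from B3LYP-D3(BJ)/def2-SVP; each reaction energy is taken between the separate, relaxed molecules of the two sides. The reaction energy of this step is -28.2 kcal/mol at B3LYP/def2-SVP, -38.5 kcal/mol at B3LYP-D3(BJ)/def2-SVP: the reaction energy shifts by -10.3 kcal/mol. In this class, with 792 steps counted, the shift has its median at -10.1 kcal/mol; -11.9 kcal/mol to -8.1 kcal/mol holds eight of ten; among those counted, this step lies inside that span. As to a further step of the class, take 10.1 kcal/mol off the value at B3LYP/def2-SVP, and the result estimates that step's reaction energy at B3LYP-D3(BJ)/def2-SVP; 2.0 kcal/mol is the margin (how far that span reaches from its median); it is the shift's spread that the margin measures: how near either level comes to the true value is another matter. Applied to this step, the rule turns -28.2 kcal/mol into -38.3 kcal/mol (less 10.1 kcal/mol); the calculation at B3LYP-D3(BJ)/def2-SVP has -38.5 kcal/mol, 0.2 kcal/mol away, inside the margin. B3LYP-D3(BJ)/def2-SVP puts this step's reaction energy too high: on the same geometries ωB97M-V/def2-TZVP gives -50.5 kcal/mol.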